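`C[C@@:8]1([CH:1]=O)[CH:4]=[CH:7][CH:9]=[C:5]1c1ccccc1`

Take only what the drawing gives. C8 is a ring carbon with four carbon neighbours: the methyl group, the formyl carbon C1, and the two ring atoms C4 and C5. C4 carries one hydrogen and is double-bonded to C7. C5 carries the phenyl group and is double-bonded to C9. The ring has five atoms. The reaction as drawn is `C[C@@:8]1([CH:1]=O)[CH:4]=[CH:7][CH:9]=[C:5]1c1ccccc1>>C[C:8]1=[C:5](c2ccccc2)[CH:9]=[CH:7][C@H:4]1[CH:1]=O`. C1-C4 forms and C1-C8 breaks. C8-C5 rises to a double bond and C7-C9 rises to a double bond, while C4-C7 drops to a single bond and C9-C5 drops to a single bond. The methyl group stays on C8 and the phenyl group stays on C5.

As drawn, from left to right, this step is a [1,5]-sigmatropic shift of an acyl group around a cyclopentadiene ring.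

From these structures one would expect a single event. The forecaster reasoned that the formyl carbon would leave C8 and land on C4 through one transition state. The forecaster judged the formyl group a good migrating group. It reasoned that the low-lying carbonyl pi system could accept electron density from the ring, and that this should keep the barrier down. The forecaster expected the product to lie below the reactant, since its diene would be more substituted and, the forecaster mistakenly thought, better conjugated (in fact the phenyl group is linearly conjugated with the diene in the reactant and only cross-conjugated in the product). That should place the transition state early. C1-C8 should then change before C1-C4.

Now to the calculation. Unless something else is named, barriers are counted from the minimum at the reactant end of the path and given in electronic energy, in the gas phase, at B3LYP-D3(BJ)/def2-SVP. By bond order is meant the Wiberg bond order in the IAO basis. The blind forecast that the path would run in one stage holds: the path has a single stage.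

Where on the way does the transition state lie? The transition state lies at 40% of the stretch of the path in which the bonds change. How long are C1-C4 and C1-C8 there? The point at 40% of the stretch of the path in which the bonds change has an electronic energy at B3LYP-D3(BJ)/def2-SVP in the gas phase of 15.2 kcal/mol above the minimum at the reactant end of the path, with 1.84 Å for C1-C4 (bond order 0.48), 1.85 Å for C1-C8 (0.45). What kind of transition state is this? The blind forecast that the transition state would be early does not hold: judged by how far the bond changes have come at the transition state, 51% on average (under 40% early, over 60% late), the transition state is central; the per cent of the stretch says where it lies on the way, which is another measure.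

Do C1-C8 and C1-C4 change one after the other? The blind forecast that C1-C8 would change before C1-C4 along the path does not hold: along the path C1-C8 and C1-C4 change together. How far has each bond come at the transition state? At the transition state, C1-C8 and C1-C4 are about equally far along.

How high is the transition state? The climb comes out as a barrier of 15.3 kcal/mol at ωB97M-V/def2-TZVP//B3LYP-D3(BJ)/def2-SVP in the gas phase, in electronic energy, above the minimum at the reactant end of the path. Beside it stands a barrier of 15.2 kcal/mol at B3LYP-D3(BJ)/def2-SVP in the gas phase, in electronic energy, above the minimum at the reactant end of the path. The blind forecast of 18.0 kcal/mol for the barrier in electronic energy above the minimum at the reactant end of the path at B3LYP-D3(BJ)/def2-SVP in the gas phase turned out 2.8 kcal/mol too high.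

What is left of C1-C8 at the next point worth inspecting? The point at 74% of the stretch of the path in which the bonds change has an electronic energy at B3LYP-D3(BJ)/def2-SVP in the gas phase of 6.0 kcal/mol above the minimum at the reactant end of the path, with 1.58 Å for C1-C4 (bond order 0.86), 2.20 Å for C1-C8 (0.11). At 74% of that stretch the path is not yet at its end: the energy there lies 4.8 kcal/mol above the minimum at the product end of the path. The calculation gives a reaction energy of 1.2 kcal/mol at B3LYP-D3(BJ)/def2-SVP in the gas phase, in electronic energy, between the minima at the two ends of the path.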